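`C[C:4](C)=[CH:9][C:3](C(F)(F)F)=[O:2].CCS[CH:5]=[CH2:7]`

Let me read the drawing. C4 carries two methyl groups. C3 carries a trifluoromethyl group and holds O2 by a double bond. C9 lies between them, with one hydrogen, joined to C4 by a double bond. In the other partner, C5 carries the ethylthio group. C7 is a bare methylene end, double-bonded to C5. I write the step down: `C[C:4](C)=[CH:9][C:3](C(F)(F)F)=[O:2].CCS[CH:5]=[CH2:7]>>CCS[C@@H:5]1[O:2][C:3](C(F)(F)F)=[CH:9][C:4](C)(C)[CH2:7]1`. The step drawn here, read from left to right, is a hetero-Diels-Alder reaction of a heterodiene with an alkene.

Now the bookkeeping. Two bonds form: C4-C7 and O2-C5. C9-C3 rises to a double bond. C4-C9 drops to a single bond. C3-O2 drops to a single bond. C7-C5 drops to a single bond. O2, C3, C9, C4, C7 and C5 end up in a ring of six atoms. C4 becomes a quaternary carbon. C5 ends up with sulfur and oxygen on it. That much I can commit to from the drawing.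

Next, what a forecaster expected from these structures alone. The forecaster reasoned that the trifluoromethyl group would make the heterodiene poor in electrons. It reasoned that sulfur would make the alkene rich in electrons. C7 should be the nucleophilic end of the alkene, and C5 should carry positive charge beside sulfur. C4 should be the electrophilic end of the heterodiene. So C4-C7 should change ahead of O2-C5. The forecaster expected strong asynchronicity, but it thought O2 would follow on the same slope. No separate zwitterionic phase should appear, so the path should run in one stage. The forecaster judged that the trifluoromethyl group and the sulfur would bring the barrier down. It reasoned that the quaternary centre and the lost stabilisation of the complex would push it back up. The forecaster expected a central transition state. It reasoned that the leading bond would be partly made and the lagging bond hardly made.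

Now I want the calculation. Energies are given in electronic energy at B3LYP-D3(BJ)/def2-SVP in the gas phase and a barrier is counted from the complex of the two partners, unless something else is named. Bond orders are Wiberg bond orders in the IAO basis.

Where does the transition state lie? The transition state lies at 35% of the stretch of the path in which the bonds change. I look at C4-C7 and O2-C5 there. At 35% of the stretch of the path in which the bonds change, the electronic energy at B3LYP-D3(BJ)/def2-SVP in the gas phase is 19.1 kcal/mol above the complex of the two partners, with C4-C7 at 1.91 Å (bond order 0.55), O2-C5 at 2.63 Å (0.13). The blind forecast that the transition state would be central does not hold: at the transition state the two forming bonds stand, on average, at 35% of their change in bond order; under 40% counts as early and over 60% as late, so it is early; the per cent of the stretch measures something else, the place on the way.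

How high is this saddle? The calculation gives a barrier of 22.3 kcal/mol in electronic energy above the complex of the two partners at ωB97M-V/def2-TZVP//B3LYP-D3(BJ)/def2-SVP in the gas phase. Beside it stands a barrier of 19.1 kcal/mol in electronic energy above the complex of the two partners at B3LYP-D3(BJ)/def2-SVP in the gas phase. The blind forecast of 16.0 kcal/mol for the barrier in electronic energy above the complex of the two partners at B3LYP-D3(BJ)/def2-SVP in the gas phase lies 3.1 kcal/mol under the calculated value.

Do C4-C7 and O2-C5 change together or one after the other? The blind forecast that C4-C7 would change before O2-C5 along the path holds: along the path O2-C5 lags behind C4-C7. C4-C7 reaches half of its change at 32% of the stretch of the path in which the bonds change, and O2-C5 reaches half of its change at 73% of that stretch. Now the shape of the path: the blind forecast that the path would run in one stage holds: the path runs in one stage.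

I turn to O2-C5 once more. At 98% of the stretch of the path in which the bonds change, the electronic energy at B3LYP-D3(BJ)/def2-SVP in the gas phase is 5.4 kcal/mol below the complex of the two partners, with C4-C7 at 1.55 Å (bond order 0.96), O2-C5 at 1.60 Å (0.81). The point at 98% of that stretch is not the path's end: its energy stands 12.7 kcal/mol above the minimum at the product end of the path. The whole step comes to a reaction energy of -18.1 kcal/mol in electronic energy between the minima at the two ends of the path at B3LYP-D3(BJ)/def2-SVP in the gas phase.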